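Take the step as drawn: `CCC(=O)[C@H:2]([CH:9]=[CH2:4])[O:1][C:5](N(C)C)=[CH2:7]>>CCC(=O)/[CH:2]=[CH:9]\[CH2:4][CH2:7][C:5](N(C)C)=[O:1]`. C2 carries an ethyl ketone group, a vinyl group made up of C9 and C4, and the oxygen O1. O1 is joined to C5, and C5 bears a dimethylamino group and a methylene end, C7. Reading across to the product, C7-C4 forms and O1-C2 breaks. C5-O1 rises to a double bond, giving the dimethylamide group, and C2-C9 rises to a double bond, now right beside the ketone group. C7-C5 drops to a single bond, and so does C9-C4.

The step drawn here, read from left to right, is a Claisen-type [3,3]-sigmatropic rearrangement of an allyl vinyl or allyl aryl ether, sulfide or amine. In the calculation, the reacting atoms at the saddle point form a ring of six atoms, in a chair.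

How high is the climb to that saddle point? From which starting point is it counted, and how much does the answer depend on the method behind the energies? The level is ωB97M-V/def2-TZVP//B3LYP-D3(BJ)/def2-SVP in the gas phase, the energies are given in electronic energy and a barrier is counted from the reactant at its lowest located minimum, unless something else is named. On that count, the step has a barrier of 29.3 kcal/mol above the reactant at its lowest located minimum, in electronic energy at ωB97M-V/def2-TZVP//B3LYP-D3(BJ)/def2-SVP in the gas phase.

The path offers a second starting point, the minimum at its reactant end. From that minimum, the step has a barrier of 19.6 kcal/mol above the minimum at the reactant end of the path, in electronic energy at ωB97M-V/def2-TZVP//B3LYP-D3(BJ)/def2-SVP in the gas phase.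

Now the method behind the energies. Level after level on the same structures (the saddle point and the minima on both sides, from B3LYP-D3(BJ)/def2-SVP), the barrier in electronic energy above the reactant at its lowest located minimum in the gas phase reads 21.8 kcal/mol at B3LYP-D3(BJ)/def2-SVP, 29.3 kcal/mol at M06-2X/6-311+G(d,p), 27.6 kcal/mol at ωB97X-D/6-311+G(d,p) and 29.3 kcal/mol at ωB97M-V/def2-TZVP. How do these numbers compare with the method that produced the geometries? With B3LYP-D3(BJ)/def2-SVP as the reference, M06-2X/6-311+G(d,p)//B3LYP-D3(BJ)/def2-SVP gives a barrier, counted from the reactant at its lowest located minimum, that is 7.5 kcal/mol higher, in electronic energy in the gas phase. In the same way, with B3LYP-D3(BJ)/def2-SVP as the reference, ωB97X-D/6-311+G(d,p)//B3LYP-D3(BJ)/def2-SVP gives a barrier, counted from the reactant at its lowest located minimum, that is 5.8 kcal/mol higher, in electronic energy in the gas phase.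

Where does the step end up, once the new bonds are in place? The step has a reaction energy of -42.6 kcal/mol between the minima at the two ends of the path, in electronic energy at ωB97M-V/def2-TZVP//B3LYP-D3(BJ)/def2-SVP in the gas phase. The step also shows a reaction energy of -43.9 kcal/mol between the minima at the two ends of the path, in electronic energy at B3LYP-D3(BJ)/def2-SVP in the gas phase.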